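The bonds to make and break in `Cl[C:3][CH2:4]Cc1ccccc1>>Cl/[CH:3]=[CH:4]/Cc1ccccc1` are these: H4-C3 has to be made and H4-C4 has to be broken. The step drawn here, read from left to right, is a 1,2-shift of hydrogen in a singlet carbene. On the left stands a neutral chlorocarbene with a three-carbon chain that ends in a phenyl ring. C3 is the carbene carbon. As drawn it has two neighbours, a chlorine atom and C4, and it bears no hydrogen. C4 is a saturated carbon with four neighbours: C3, H4, a second hydrogen and a benzyl group. That benzyl group is a methylene carbon joined to the six-membered phenyl ring, so one carbon stands between C4 and the ring. No atom in the drawing has a formal charge. For anyone planning around this molecule, three atoms carry the whole change: C3, C4 and H4. H4 starts on C4 and ends on C3, the neighbouring carbon, so it crosses the one bond that joins them. The chlorine stays on C3, the benzyl group stays on C4, and the second hydrogen stays on C4 as well. The phenyl ring keeps all its bonds as drawn, and so does the methylene carbon next to it. The product is a vinyl chloride. What is new in it is the H4-C3 bond, and C4-C3 rises to a double bond. C3 now bears the chlorine and the former H4, C4 bears one hydrogen and the benzyl group, and across the double bond the chlorine and the benzyl group stand on opposite sides, as the drawing has it. Electronic energies in the gas phase, barriers from the reactant at its lowest located minimum; both levels on geometries from B3LYP-D3(BJ)/def2-SVP. The barrier of this step: 9.7 kcal/mol at B3LYP/def2-SVP; 10.4 kcal/mol at B3LYP-D3(BJ)/def2-SVP; the move, +0.7 kcal/mol. The 117 steps of its class computed alike show +0.3 kcal/mol in the median for that change, eight of ten between 0.0 kcal/mol and +1.3 kcal/mol: this step lies inside that span. A small median move, +0.3 kcal/mol: what counts on a next step of this class computed alike is the allowance, 1.0 kcal/mol around the barrier at B3LYP/def2-SVP with the median added: it held in eight of ten or more of these steps. For this step too the sum came within the allowance: 10.0 kcal/mol, 0.4 kcal/mol from its barrier at B3LYP-D3(BJ)/def2-SVP; taken as it is, the barrier at B3LYP/def2-SVP misses that at B3LYP-D3(BJ)/def2-SVP by 0.7 kcal/mol; this step is itself among the 117 steps counted.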